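How does this nitrile ylide turn into its product, and how high is the climb?

Let us start at the reactant end of the path and take the structures as drawn. The step reads `C[C:5]#[N+:3][CH-:8][C:6](C(F)(F)F)=[C:10](C)[CH3:4]>>C/[CH:5]=[N:3]/[CH:8]=[C:6](/C(F)(F)F)[C:10](C)=[CH2:4]`.

Walk along the left side atom by atom. C5 carries a methyl group and is joined by a triple bond to N3, which bears the formal positive charge. N3 is joined to C8, a carbon with one hydrogen and the formal negative charge. C8 is bonded to C6, which carries the trifluoromethyl group and a double bond to C10. C10 carries two methyl groups, and one of these, C4, holds the hydrogen H4.

Now read the right side. The former H4 stands on C5, which keeps its methyl group, and C4 has become a methylene end. The trifluoromethyl group stays on C6. One bond forms and one breaks: H4-C5 forms and H4-C4 breaks. C4-C10 rises to a double bond, C6-C8 rises to a double bond, N3-C5 drops to a double bond, and C10-C6 drops to a single bond.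

As drawn, from left to right, this step is a [1,6] shift of hydrogen from a methyl group, cis to the dipole on the far carbon of the vinyl group, to the nitrile carbon of a C-vinyl nitrile ylide, giving a 2-azatriene.

Two matters stay open, the height of the climb and the place of the transition state. For all the numbers that come, the level is B3LYP-D3(BJ)/def2-SVP in the gas phase, the energies are given in electronic energy and a barrier is counted from the minimum at the reactant end of the path, unless something else is named. For the bonds, bond orders are Wiberg bond orders in the IAO basis.

Where does the transition state lie? The transition state comes at 57% of the stretch of the path in which the bonds change. And how far have the two bonds to H4 changed there? At the transition state the two forming and breaking bonds stand, on average, at 40% of their change in bond order; under 40% counts as early and over 60% as late, so it is central; the per cent of the stretch measures something else, the place on the way.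

Now look at H4, standing between C4 and C5. Once 57% of the stretch of the path in which the bonds change lies behind, the electronic energy at B3LYP-D3(BJ)/def2-SVP in the gas phase has come to 9.0 kcal/mol above the minimum at the reactant end of the path; H4-C5 measures 1.45 Å (bond order 0.37), H4-C4 measures 1.29 Å (0.55).

How high is the climb? It comes out as a 9.0 kcal/mol barrier in electronic energy above the minimum at the reactant end of the path at B3LYP-D3(BJ)/def2-SVP in the gas phase, and beside it stands a 12.1 kcal/mol barrier in electronic energy above the minimum at the reactant end of the path at ωB97M-V/def2-TZVP//B3LYP-D3(BJ)/def2-SVP in the gas phase. The path runs in one stage.

Stay with H4 and look again at C4 and C5. Once 96% of the stretch of the path in which the bonds change lies behind, the electronic energy at B3LYP-D3(BJ)/def2-SVP in the gas phase has come to 6.7 kcal/mol below the minimum at the reactant end of the path; H4-C5 measures 1.11 Å (bond order 0.86), H4-C4 measures 2.00 Å (0.05).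

The path goes on beyond the point at 96% of that stretch: the energy there is still 15.0 kcal/mol above the minimum at the product end of the path. For the whole step, the calculation gives a reaction energy of -21.7 kcal/mol in electronic energy between the minima at the two ends of the path at B3LYP-D3(BJ)/def2-SVP in the gas phase.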